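Notes for later, starting from the drawn structures. The diene `CC(C)(C)/[CH:9]=[CH:2]/[CH:4]=[CH2:6]` carries the tert-butyl group on C9, at one terminus of the chain C9, C2, C4, C6. The other terminus, C6, is a plain methylene end. The alkyne `N#C[C:5]#[CH:8]` carries the cyano group on C5, and C8 bears one hydrogen and nothing else. Each reacting carbon of the alkyne can meet either terminus of the diene, and that is the whole fork.

The ortho path is `CC(C)(C)/[CH:9]=[CH:2]/[CH:4]=[CH2:6].N#C[C:5]#[CH:8]>>CC(C)(C)[C@@H:9]1[CH:2]=[CH:4][CH2:6][CH:8]=[C:5]1C#N`, where C6-C8 and C9-C5 form. In its product the cyano group and the tert-butyl group stand on neighbouring ring atoms, C5 and C9. The meta path is `CC(C)(C)/[CH:9]=[CH:2]/[CH:4]=[CH2:6].N#C[C:5]#[CH:8]>>CC(C)(C)[C@@H:9]1[CH:2]=[CH:4][CH2:6][C:5](C#N)=[CH:8]1`, where C6-C5 and C9-C8 form. In its product C8 stands between C9 and C5, and C5 is joined to C6. The remaining changes in the drawing are common to both: C4-C2 rises to a double bond, C6-C4 and C2-C9 drop to single bonds, and the triple bond between C5 and C8 ends up double. On each path the reacting atoms form a ring of six atoms at the transition state.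

The forecaster reasoned that the cyano group would pull density from both alkyne carbons and leave C8 the more electrophilic site. The forecaster thought that C6 would be the most nucleophilic diene carbon. It reasoned that the ortho path would match those two sites. The meta path would pair C6 with C5 and C9 with C8, and that pairing should give weaker charge transfer. The forecaster argued that C9 would stay distant from C5 at the saddle point and that the tert-butyl group would not yet matter there. The forecaster expected that the ortho path would have the lower barrier.

Unless something else is named, an energy here is an electronic energy at ωB97M-V/def2-TZVP on geometries from B3LYP-D3(BJ)/def2-SVP in the gas phase and a barrier is counted from the separated molecules. Setting the two paths side by side, the blind forecast that the ortho path would have the lower barrier does not hold: the barrier in electronic energy above the separated molecules at ωB97M-V/def2-TZVP//B3LYP-D3(BJ)/def2-SVP in the gas phase on the ortho path, 20.7 kcal/mol, and that on the meta path, 20.3 kcal/mol, are about the same.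

Now the saddle points, ortho first. Bond orders are Wiberg bond orders in the IAO basis, at B3LYP-D3(BJ)/def2-SVP. The ortho structure has lengths of 2.05 Å for C6-C8 and 2.77 Å for C9-C5 at the ortho transition state. C6-C8 stands at 40% of its change in bond order, and C9-C5 stands at 16% of its change in bond order. Put in one line, at the ortho transition state, C6-C8 is further along than C9-C5.

Next the meta structure, which has lengths of 2.44 Å for C6-C5 and 2.19 Å for C9-C8 at the meta transition state. C6-C5 stands at 22% of its change in bond order, and C9-C8 stands at 33% of its change in bond order. For the place of the saddle point along each path, the transition state is early in both paths.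

Back to the energies of the two saddle points: the barrier in electronic energy above the separated molecules at ωB97M-V/def2-TZVP//B3LYP-D3(BJ)/def2-SVP in the gas phase of the meta path and that of the ortho path lie 0.4 kcal/mol apart, which counts as about the same. The meta path and the ortho path lie too close to name a winner.

Then the two products: the reaction energy in electronic energy between the separate, relaxed molecules of the two sides at ωB97M-V/def2-TZVP//B3LYP-D3(BJ)/def2-SVP in the gas phase on the ortho path, -66.1 kcal/mol, and that on the meta path, -66.6 kcal/mol, are about the same.

A second pair of barriers goes in these notes too: the barrier in electronic energy above the separated molecules at B3LYP-D3(BJ)/def2-SVP in the gas phase on the ortho path, 12.9 kcal/mol, is lower than that on the meta path, 14.5 kcal/mol.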